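A: The forecaster could see the two structures, the bonds that change, the level and the medium. No number of the calculation reached it.

B: What do the structures themselves show?

A: The reactant `[C-:5]#[N+:9][c:8]1ccc(F)cc1` has the ring carbon C8 bonded to N9, and N9 is triple-bonded to the terminal carbon C5. A fluorine stands para to C8 on the ring. In the product `[N:9]#[C:5][c:8]1ccc(F)cc1`, C8 is bonded to C5, and C5 is triple-bonded to N9. C8-C5 forms and C8-N9 breaks in the same step.

B: How did the forecaster picture that change?

A: The forecaster pictured the aryl group sliding across the carbon-nitrogen triple bond, with C8 partly bonded to N9 and C5 at once. It expected that triple bond to stay essentially intact.

B: And its reasoning on the barrier?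

A: The forecaster reasoned that an aryl group should migrate more readily than an alkyl group because the ring's pi system could reach both ends of the cyano unit. The para fluorine was expected to change this only marginally. The forecaster judged that the electron-deficient bridge would still cost energy.

B: What about the geometry of the bridge?

A: The forecaster assumed a nearly symmetric bridge, with C8 roughly above the midpoint of the carbon-nitrogen bond. Both partial bonds from C8 should be long. It expected the two distances to be similar, with C8-N9 slightly shorter than C8-C5. It reasoned that the symmetry of the bridge should make the transition state central, and that the exothermicity should pull the saddle point only moderately toward the reactant.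

B: How high does the calculation put the barrier?

A: What follows is electronic energy at ωB97M-V/def2-TZVP on geometries from B3LYP-D3(BJ)/def2-SVP in the gas phase wherever nothing else is named, with each barrier counted from the minimum at the reactant end of the path. The shift of the aryl group comes out with a 37.0 kcal/mol barrier in electronic energy above the minimum at the reactant end of the path at ωB97M-V/def2-TZVP//B3LYP-D3(BJ)/def2-SVP in the gas phase. The blind forecast of 34.0 kcal/mol for the barrier in electronic energy above the minimum at the reactant end of the path at ωB97M-V/def2-TZVP//B3LYP-D3(BJ)/def2-SVP in the gas phase lies 3.0 kcal/mol under the calculated value.

B: And the overall energy of the step?

A: The calculation arrives at a -20.2 kcal/mol reaction energy in electronic energy between the minima at the two ends of the path at ωB97M-V/def2-TZVP//B3LYP-D3(BJ)/def2-SVP in the gas phase.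

B: Take the forming bond next.

A: For that bond the computed structures have C8-C5 at 1.43 Å at the product end of the path and C8-C5 at 1.63 Å at the transition state. The forecast of 1.85 Å for C8-C5 is 0.22 Å longer than the calculated value.

B: The breaking bond?

A: Here the computed structures have C8-N9 at 1.38 Å at the reactant end of the path and C8-N9 at 1.79 Å at the transition state. The forecast of 1.78 Å for C8-N9 is 0.01 Å shorter than the calculated value and counts as a hit. The guess that C8-N9 would be slightly shorter than C8-C5 does not hold: at the transition state it is the longer of the two.

B: What does the bonding look like at the saddle point?

A: Along the path the bonds change in one stage. By bond order is meant the Wiberg bond order in the IAO basis, by charge the IAO charge, at B3LYP-D3(BJ)/def2-SVP. The optimised structure carries a C8-C5 bond order of 0.70 at the transition state and a C8-N9 bond order of 0.44. C8-C5 stands at 63% of its change in bond order, and C8-N9 stands at 60% of its change in bond order. The two forming and breaking bonds have made 62% of their change in bond order on average. The blind forecast that the transition state would be central does not hold: the transition state is late.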